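Across `C/[N:5]=[C:1](\c1ccc(-c2ncco2)cc1)[N:7]=[N+:6]=[N-:4]>>C[n:5]1[c:1](-c2ccc(-c3ncco3)cc2)[n:7][n:6][n:4]1`, the one bond that has to be made is N5-N4, the one change of connectivity. The step drawn here, read from left to right, is an azide-tetrazole ring closure.

The reactant is an imidoyl azide. Its carbon C1 carries three partners: a para-disubstituted benzene ring, N7 of the azide chain, and N5, to which it is drawn with a double bond. N5 bears a methyl group and has no further substituent. The azide chain runs N7, N6, N4, with a formal positive charge on N6 and a formal negative charge on the end atom N4, whose only partner is N6. The position para to C1 on the benzene ring carries an oxazole, attached through the carbon that stands between its nitrogen and its oxygen. The new N5-N4 bond joins the imine nitrogen to the end of the azide chain. The product is a tetrazole, a five-membered ring of four nitrogen atoms and one carbon atom. Both formal charges of the azide are absent from the drawing of the product. In a localised drawing of that ring, C1-N7 rises to a double bond, and N5-C1 and N7-N6 each drop to a single bond.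

No structure was relaxed in a solvent model: each such model acts on the gas-phase geometries as they are; the zero of every barrier is the reactant at its lowest located minimum; every barrier here is an electronic energy at B3LYP-D3(BJ)/def2-SVP. From the gas phase to a conductor-like polarizable continuum model of acetonitrile this step's barrier goes from 13.0 kcal/mol to 12.5 kcal/mol, a shift of -0.5 kcal/mol with the change of medium. With 414 steps of this class counted, the median of the shifts is -1.2 kcal/mol, and -1.8 kcal/mol to -0.5 kcal/mol is the span of eight in ten; this step is one of the counted; it lies at the upper edge of that span. If a further step of this class is in question, the estimate of the barrier in the conductor-like model of acetonitrile is the value in the gas phase less 1.2 kcal/mol, in most cases within 0.7 kcal/mol (so far does the span reach from its median); what the margin covers is the shift's spread among the counted steps, not a model's error; at 0.7 kcal/mol the margin is over half of the median's 1.2 kcal/mol: the rule says which way the barrier shifts rather than how far. Carried out on this step, the rule gives 13.0 kcal/mol less 1.2 kcal/mol, that is 11.8 kcal/mol; the calculation in the conductor-like model of acetonitrile gives 12.5 kcal/mol; the two lie 0.7 kcal/mol apart, inside the margin; with nothing taken off the gap would be 0.5 kcal/mol: on this step the rule does worse than leaving the barrier as it is.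

How often such an estimate holds was counted on some computed cases of the class; for further cases it may hold less often.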